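`FC(F)(F)c1ccc([N:2]=[N+:3]=[N-:9])cc1.N#CC[CH:5]=[CH2:8]`

Look at the ring of five atoms in which the bonds change at the saddle point: N2, N3 and N9 from the azide, C5 and C8 from the alkene. The azide is `FC(F)(F)c1ccc([N:2]=[N+:3]=[N-:9])cc1`, with an aryl group on N2 that carries a trifluoromethyl group. The alkene is `N#CC[CH:5]=[CH2:8]`, in which C8 is the methylene end and C5 bears the chain that ends in the cyano group. What has to happen? The bond N2-C8 forms and the bond N9-C5 forms, and C8-C5 and N2-N3 each drop to a single bond. What you get is `N#CC[C@H:5]1[N:9]=[N:3][N:2](c2ccc(C(F)(F)F)cc2)[CH2:8]1`.

Now you need an energy, and an energy needs a convention. Here it is: barriers are counted from the separated molecules; unless something else is named they are given in electronic energy, in the gas phase, at B3LYP-D3(BJ)/def2-SVP. The saddle point and the minima on both sides were optimised at that level; every other level you will meet is a single point on those structures.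

How high is the climb at the geometry's own level? The calculation finds a barrier of 12.0 kcal/mol in electronic energy above the separated molecules at B3LYP-D3(BJ)/def2-SVP in the gas phase. And what does the step release? You get a reaction energy in electronic energy between the separate, relaxed molecules of the two sides at B3LYP-D3(BJ)/def2-SVP in the gas phase that comes to -29.4 kcal/mol.

How far does the number differ when you change the level and keep the structures? Take the nearest name to begin with, and you find a barrier of 20.2 kcal/mol in electronic energy above the separated molecules at B3LYP/def2-SVP//B3LYP-D3(BJ)/def2-SVP in the gas phase. As for the shift, set against B3LYP-D3(BJ)/def2-SVP, B3LYP/def2-SVP//B3LYP-D3(BJ)/def2-SVP raises the barrier, counted from the separated molecules, by 8.2 kcal/mol, both in electronic energy in the gas phase.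

Next, change the basis set in the name. The result is a barrier of 18.3 kcal/mol in electronic energy above the separated molecules at B3LYP/6-31G(d)//B3LYP-D3(BJ)/def2-SVP in the gas phase. For this level, set against B3LYP-D3(BJ)/def2-SVP, B3LYP/6-31G(d)//B3LYP-D3(BJ)/def2-SVP raises the barrier, counted from the separated molecules, by 6.3 kcal/mol, both in electronic energy in the gas phase.

Two levels remain, and they share a basis set. What does the one come to? It yields a barrier of 17.0 kcal/mol in electronic energy above the separated molecules at M06-2X/6-311+G(d,p)//B3LYP-D3(BJ)/def2-SVP in the gas phase. Against the geometry's own level, set against B3LYP-D3(BJ)/def2-SVP, M06-2X/6-311+G(d,p)//B3LYP-D3(BJ)/def2-SVP raises the barrier, counted from the separated molecules, by 5.0 kcal/mol, both in electronic energy in the gas phase.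

And the other? Its answer is a barrier of 17.2 kcal/mol in electronic energy above the separated molecules at ωB97X-D/6-311+G(d,p)//B3LYP-D3(BJ)/def2-SVP in the gas phase. Here too you have the shift: set against B3LYP-D3(BJ)/def2-SVP, ωB97X-D/6-311+G(d,p)//B3LYP-D3(BJ)/def2-SVP raises the barrier, counted from the separated molecules, by 5.2 kcal/mol, both in electronic energy in the gas phase.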